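Question: for the fragmentation of `C=[C:9](/[N:4]=[CH:2]/C)[C:3](C)(O)[OH:7]` into `CC(=O)O` and `C=C=NCC`, how high is the barrier, how long are the changing bonds at the saddle point, and where on the path does that saddle point lie?

On seeing the structures, the forecaster pictured a ring of electrons moving round in a cyclic pass. The hydroxyl hydrogen H7 would travel from O7 to the imine carbon C2. The forecaster reasoned that the carbon-carbon link from the diol carbon to the vinyl carbon would give way as this happens. It reasoned that a process of this sort should be costly, because a sigma bond to carbon has to break while a hydrogen moves to a carbon acceptor. The forecaster argued that the imine nitrogen should ease the climb, on the mistaken premise that the electrons would flow onto the more electronegative atom; in fact N4 only trades its double bond to C2 for one to C9. The forecaster thought that the two oxygens on C3 would support the developing carbonyl character. From these opposing influences the forecaster inferred its value for the barrier. For the geometry, the forecaster expected the hydrogen to be near the midpoint of its journey, and it expected the cleaving carbon-carbon bond to be stretched but still recognisable. The forecaster concluded that the transition state should be central.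

What the drawn structures require is plain. The labelled reaction is `C=[C:9](/[N:4]=[CH:2]/C)[C:3](C)(O)[OH:7]>>C[C:3](O)=[O:7].C=[C:9]=[N:4][CH2:2]C`. The bond C2-H7 forms, O7-H7 breaks, and C3-C9 breaks. Around them, C3-O7 rises to a double bond, C9-N4 rises to a double bond, and C2-N4 drops to a single bond. The reacting atoms C2, H7, O7, C3, C9 and N4 form a ring of six atoms at the transition state.

The geometry comes before the energy. The hydrogen starts on oxygen with an O7-H7 distance of 0.97 Å at the reactant end of the path, and the optimised saddle point has an O7-H7 distance of 1.18 Å at the transition state. On the receiving side, the same structure shows a C2-H7 distance of 1.41 Å, to be set beside a C2-H7 distance of 1.10 Å at the product end of the path. For this new bond to carbon, the blind forecast of 1.38 Å for C2-H7 at the transition state came out 0.03 Å too short, which counts as a hit. The carbon skeleton is next: the path begins with a C3-C9 distance of 1.54 Å at the reactant end of the path and reaches a C3-C9 distance of 2.14 Å at the transition state. The forecast of 2.10 Å for C3-C9 came out 0.04 Å too short, which counts as a hit.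

How far has each bond come in electronic terms? A convention is needed here: by bond order is meant the Wiberg bond order in the IAO basis, by charge the IAO charge, at B3LYP-D3(BJ)/def2-SVP. In the calculation, C2-H7 stands at 39% of its change in bond order at the transition state, and O7-H7 stands at 42% of its change in bond order. For the skeleton bond, C3-C9 stands at 63% of its change in bond order. Averaging over them, the three forming and breaking bonds have made 48% of their change in bond order on average. The bonds that only change their order stand at a bond order of 1.32 for C3-O7, a bond order of 1.61 for C9-N4 and a bond order of 1.32 for C2-N4. The computed measure of evenness is a synchronicity of 0.84 at the transition state, and along the path the bonds change in one stage. As to the place of the saddle point on the path, the blind forecast that the transition state would be central holds: this is a central transition state.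

The charges on the travelling hydrogen and its acceptor complete the description. H7 carries 0.34 e on H7 at the reactant end of the path and 0.27 e on H7 at the transition state. The acceptor carbon has 0.07 e on C2 at the reactant end of the path and -0.12 e on C2 at the transition state.

Now the energies, for which the level is ωB97M-V/def2-TZVP//B3LYP-D3(BJ)/def2-SVP in the gas phase and the energies are given in electronic energy, unless something else is named; a barrier is counted from the minimum at the reactant end of the path. The two ends of the path are separated by a 0.4 kcal/mol reaction energy in electronic energy between the minima at the two ends of the path at ωB97M-V/def2-TZVP//B3LYP-D3(BJ)/def2-SVP in the gas phase. Two further functionals were tried on the same structures; one yields a 45.4 kcal/mol barrier in electronic energy above the minimum at the reactant end of the path at B3LYP-D3(BJ)/def2-SVP in the gas phase. Another yields a 53.5 kcal/mol barrier in electronic energy above the minimum at the reactant end of the path at M06-2X/def2-TZVP//B3LYP-D3(BJ)/def2-SVP in the gas phase. The answer to the first part of the question is a 55.0 kcal/mol barrier in electronic energy above the minimum at the reactant end of the path at ωB97M-V/def2-TZVP//B3LYP-D3(BJ)/def2-SVP in the gas phase. Against that figure, the blind forecast of 34.0 kcal/mol for the barrier in electronic energy above the minimum at the reactant end of the path at ωB97M-V/def2-TZVP//B3LYP-D3(BJ)/def2-SVP in the gas phase came out 21.0 kcal/mol too low.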